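`CC(C)(C)[C@H:2]([O:6][CH:9]=[CH2:7])[CH:3]=[CH2:1]`

Let us draw the ring of six atoms in which everything happens: C1, C3, C2, O6, C9, C7, and back to C1. The starting ether is `CC(C)(C)[C@H:2]([O:6][CH:9]=[CH2:7])[CH:3]=[CH2:1]`. C2 carries the tert-butyl group, the ether oxygen O6 and the vinyl group made of C3 and C1; O6 in turn carries the second vinyl group, C9 and C7. The whole change is `CC(C)(C)[C@H:2]([O:6][CH:9]=[CH2:7])[CH:3]=[CH2:1]>>CC(C)(C)/[CH:2]=[CH:3]/[CH2:1][CH2:7][CH:9]=[O:6]`. C7-C1 forms and O6-C2 breaks. C9-O6 rises to a double bond, and so does C2-C3. C7-C9 drops to a single bond, and so does C3-C1. What comes out is an aldehyde with an alkene next to the tert-butyl group.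

The bonds are the same whichever way we fold the ring, so the fork lies in the shape and in the alkene. The six atoms can meet as a chair or as a boat, and the new double bond can come out as `CC(C)(C)/C=C/CCC=O` or as `CC(C)(C)/C=C\CCC=O`. That gives us four paths, and we call them the chair E-alkene, boat Z-alkene, chair Z-alkene and boat E-alkene paths. Here are our questions for the whiteboard. How long are the two changing sigma bonds at each saddle point? Which of the two has come further? How high is each barrier? What goes along with the barrier?

We start with geometry. The optimised chair E-alkene saddle point has lengths of 2.41 Å for C7-C1 and 1.96 Å for O6-C2 at the transition state of the chair E-alkene path. For the boat Z-alkene path we find lengths of 2.44 Å for C7-C1 and 2.03 Å for O6-C2 at the transition state of the boat Z-alkene path. The chair Z-alkene path shows lengths of 2.36 Å for C7-C1 and 1.96 Å for O6-C2 at the transition state of the chair Z-alkene path, and the boat E-alkene path shows lengths of 2.47 Å for C7-C1 and 2.02 Å for O6-C2 at the transition state of the boat E-alkene path. Setting the breaking bond side by side across the four, we have, in rising order of the length of O6-C2 at the transition state: the chair E-alkene path, 1.96 Å, and the chair Z-alkene path, 1.96 Å, about the same; the boat E-alkene path, 2.02 Å, and the boat Z-alkene path, 2.03 Å, about the same.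

Before we speak of progress, a word on bookkeeping: the charges are IAO charges and the bond orders are of Wiberg's kind, in the IAO basis, at B3LYP-D3(BJ)/def2-SVP. On the chair side, at the transition state of the chair E-alkene path, C7-C1 is less advanced than O6-C2, and O6-C2 is further along than C7-C1 at the transition state of the chair Z-alkene path. On the boat side, at the transition state of the boat Z-alkene path, C7-C1 is less advanced than O6-C2, and O6-C2 is further along than C7-C1 at the transition state of the boat E-alkene path. As for the place along the path, the transition state is central in all four paths.

Now we need energies, and the convention comes with them: energies are given in electronic energy at ωB97M-V/def2-TZVP//B3LYP-D3(BJ)/def2-SVP in the gas phase, unless something else is named, and a barrier is counted from the reactant at its lowest located minimum. The four barriers stand, in rising order of the barrier in electronic energy above the reactant at its lowest located minimum at ωB97M-V/def2-TZVP//B3LYP-D3(BJ)/def2-SVP in the gas phase: the chair E-alkene path, 31.3 kcal/mol; the boat E-alkene path, 36.0 kcal/mol; the chair Z-alkene path, 37.4 kcal/mol; the boat Z-alkene path, 41.1 kcal/mol. The calculation gives a range of 9.8 kcal/mol between the lowest and the highest value of the barrier in electronic energy above the reactant at its lowest located minimum at ωB97M-V/def2-TZVP//B3LYP-D3(BJ)/def2-SVP in the gas phase in the series.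

Let us take the two paths that end in the same E-alkene and differ in ring shape alone. Here the barrier in electronic energy above the reactant at its lowest located minimum at ωB97M-V/def2-TZVP//B3LYP-D3(BJ)/def2-SVP in the gas phase of the chair E-alkene path lies 4.7 kcal/mol below that of the boat E-alkene path. On that pair, the chair E-alkene path is favoured over the boat E-alkene path, of the paths computed. Keeping the chair and changing the alkene, the barrier in electronic energy above the reactant at its lowest located minimum at ωB97M-V/def2-TZVP//B3LYP-D3(BJ)/def2-SVP in the gas phase of the chair Z-alkene path lies 6.1 kcal/mol above that of the chair E-alkene path.

What about the product side? The computed reaction energies are, in rising order of the reaction energy in electronic energy between the separate, relaxed molecules of the two sides at ωB97M-V/def2-TZVP//B3LYP-D3(BJ)/def2-SVP in the gas phase: the boat E-alkene path, -16.3 kcal/mol, and the chair E-alkene path, -16.3 kcal/mol, about the same; the chair Z-alkene path, -13.1 kcal/mol, and the boat Z-alkene path, -13.0 kcal/mol, about the same.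

Does the reaction energy go along with the barrier among these four?

Among the four paths, in every pair that differs in both, the lower barrier in electronic energy above the reactant at its lowest located minimum at ωB97M-V/def2-TZVP//B3LYP-D3(BJ)/def2-SVP in the gas phase goes with the lower reaction energy between the separate, relaxed molecules of the two sides; in two further pairs the barrier differs though the reaction energy does not.

And the O6-C2 distance at the transition state?

Among the four paths, in three of the four pairs that differ in both, the lower barrier in electronic energy above the reactant at its lowest located minimum at ωB97M-V/def2-TZVP//B3LYP-D3(BJ)/def2-SVP in the gas phase goes with the shorter O6-C2 distance at the transition state, in the other one with the longer; in two further pairs the barrier differs though that distance does not.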